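How far does the barrier of this step depend on the kind of calculation, and what should I allow for on the next step of its kind: `[CH2:8]=[CH2:3].[H]/N=[C:7]1/NC(=O)[CH:1]1[OH:2]>>[H]/N=[C:7](/NC(=O)[CH:1]=[O:2])[CH2:3][CH3:8]`?

Two bonds have to be made, C8-H2 and C3-C7, and two have to be broken, O2-H2 and C7-C1. In the same step, C1-O2 rises to a double bond and C3-C8 drops to a single bond. By its class are meant the steps of two public data sets, computed anew, that share its pattern of bonds formed, broken and changed in order between the same elements.

Now look at the two molecules. The first is ethene, with C3 and C8 as its two carbons, each a methylene end bearing two hydrogens. The second is a four-membered ring made up of C7, C1, a carbonyl carbon and a nitrogen bearing a hydrogen. C7 stands between C1 and that ring nitrogen, and outside the ring it carries an imine nitrogen with a hydrogen of its own. C1 stands between C7 and the carbonyl carbon, and it bears one hydrogen and a hydroxyl group made up of O2 and H2. C7 and C1 are neighbours in the ring, so breaking C7-C1 opens it.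

At the saddle point the reacting atoms C3, C7, C1, O2, H2 and C8 form a ring of six atoms.

The product is an open chain. C7 now bears an ethyl group, attached through C3, beside the imine nitrogen and the amide nitrogen, and C8 is the methyl end of that ethyl group, with the former H2 among its three hydrogens. C1 is now an aldehyde carbon, with O2 as its oxygen, and it keeps its one hydrogen and its link to the amide carbonyl carbon.

Barriers from the separated molecules, in electronic energy, in the gas phase, on geometries optimised at B3LYP-D3(BJ)/def2-SVP. At B3LYP/def2-SVP this step's barrier is 53.5 kcal/mol, at B3LYP-D3(BJ)/def2-SVP 47.7 kcal/mol: a move by -5.8 kcal/mol. The class's own record, 68 steps computed alike: a median move of -6.6 kcal/mol, eight of ten from -8.1 kcal/mol to -5.6 kcal/mol: this step lies inside that span. For a next step of this class computed alike: add the class's median to the barrier at B3LYP/def2-SVP and allow for 1.5 kcal/mol: in eight of ten or more of these steps the sum lay that near the barrier at B3LYP-D3(BJ)/def2-SVP. On this step itself 53.5 kcal/mol with the median added gives 46.9 kcal/mol, 0.8 kcal/mol from the 47.7 kcal/mol at B3LYP-D3(BJ)/def2-SVP: within that allowance; taken as it is, the barrier at B3LYP/def2-SVP misses that at B3LYP-D3(BJ)/def2-SVP by 5.8 kcal/mol; this step is itself among the 68 steps counted.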